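Bonds to break and to make, by atom label, start from `C/C(c1ccncc1)=[C:9]1\[CH2:8][C:6](=O)[O:1]1>>CC(c1ccncc1)=[C:9]=[O:1].O=[C:6]=[CH2:8]`.

As drawn, from left to right, this step is a [2+2] cycloreversion of a 4-alkylidene beta-lactone to two ketenes.

On the left stands one molecule, `C/C(=[C:9]1\[CH2:8][C:6](=O)[O:1]1)c1ccncc1`: a four-membered lactone ring with an exocyclic carbon-carbon double bond on the ring carbon next to the ring oxygen. On the right stand two molecules, `CC(=[C:9]=[O:1])c1ccncc1` and `[CH2:8]=[C:6]=O`, each a ketene. Two bonds break: C8-C9, which joins the methylene carbon to the ring carbon bearing the alkylidene group, and C6-O1, which joins the carbonyl carbon to the ring oxygen. The product side joins no pair of atoms that was unjoined on the left. What is new there is bond order: C8-C6 rises to a double bond in `[CH2:8]=[C:6]=O`, and O1-C9 rises to a double bond in `CC(=[C:9]=[O:1])c1ccncc1`. Note for later: each ketene takes one oxygen. O1, the ring oxygen, ends as the ketene oxygen on C9, and the carbonyl oxygen on C6 ends as the ketene oxygen of the other fragment. C9 becomes the central carbon of the substituted ketene, C6 the central carbon of the unsubstituted one. The methyl group and the pyridine ring sit on the alkylidene carbon next to C9, and that ring is joined through the carbon opposite its nitrogen. C8 bears only hydrogens.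

For both reaction energies the reactant side's energy is taken off the product side's: a difference between the separate, relaxed molecules of the two sides; in this class one molecule becomes two; energies, geometries and harmonic frequencies alike come from B3LYP-D3(BJ)/def2-SVP, gas phase. For this step the calculation gives a reaction energy of 28.4 kcal/mol in electronic energy and of 23.4 kcal/mol with zero-point energy: its correction is -5.0 kcal/mol. The correction is a change in zero-point energy, the energy that every vibration keeps even at absolute zero: one molecule ends as two, so some vibrations have turned into free motion, and the product side holds less zero-point energy. Whatever the class, over 8,144 computed steps in which one molecule becomes two, the largest with 24 non-hydrogen atoms, the correction has a median of -3.8 kcal/mol, and four in five lie between -5.0 kcal/mol and -2.4 kcal/mol; for any such step of a class not counted here: take 3.8 kcal/mol off its electronic reaction energy; margin 1.4 kcal/mol. Among 54 counted steps of this class the median correction is -4.9 kcal/mol; -5.3 kcal/mol to -4.5 kcal/mol holds four in five; this step's own correction lies inside that range. On a further step of the class the estimate of the reaction energy with zero-point energy is its electronic reaction energy less 4.9 kcal/mol, give or take 0.4 kcal/mol, as far as that range reaches from the median; such a margin covers the correction alone and says nothing of how accurate either reaction energy is. The coarser rule, worked on this step, gives 24.6 kcal/mol where the calculation has 23.4 kcal/mol: 1.2 kcal/mol apart, inside the coarser rule's margin of 1.4 kcal/mol. By the class's median, 28.4 kcal/mol less 4.9 kcal/mol, the estimate for this step is 23.5 kcal/mol: a gap of 0.1 kcal/mol to the computed 23.4 kcal/mol, inside the class's margin of 0.4 kcal/mol; on this step the class's rule is the closer of the two.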